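Student: What happens, bond by bond, when the four-membered ring `C[CH:8]1[NH:4][CH:9](O)[NH:7]1` falls apart into two imines, and how high is the climb?

Tutor: Let us begin where a forecaster began, with nothing but the drawn structures. The forecaster thought of the step as a ring fragmentation that would avoid a symmetric geometry. It reasoned that one ring bond would be stretched much further than the other at the top of the path. To pick that bond, the forecaster reasoned from the substituents. C9 carries the hydroxyl group, and the forecaster argued that the lone pairs on N4 and on the hydroxyl oxygen could support positive charge growing at C9. C8 carries only a methyl group, and the forecaster judged that it would support such charge less well. It therefore expected C9-N7 to be the long bond at the transition state, and it expected C8-N4 to be stretched only a little beyond a normal single bond. For the barrier, the forecaster reasoned that opening the ring and winning two double bonds should help, but that breaking a carbon-nitrogen single bond unassisted would be costly. It also thought that charge separation would find poor support without a surrounding medium. With one bond advanced and the other hanging back, the forecaster concluded that the transition state would be central.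

Now the structures themselves, written with labels: `C[CH:8]1[NH:4][CH:9](O)[NH:7]1>>[H]/[N:4]=[CH:9]/O.[H]/[N:7]=[CH:8]\C`. The ring is built from C8, N4, C9 and N7. C9-N7 breaks and C8-N4 breaks. C9-N4 and C8-N7 stay and each rises to a double bond. One fragment, `[H]/N=C/O`, keeps the hydroxyl group; the other, `[H]/N=C\C`, keeps the methyl group.

Take the bond next to the hydroxyl-bearing carbon. The optimised ring has C9-N7 measuring 1.48 Å at the reactant end of the path, and the saddle point has C9-N7 measuring 1.51 Å at the transition state. The forecast of 2.25 Å for C9-N7 came out 0.74 Å too long.

Then the bond on the methyl side. The starting geometry shows C8-N4 measuring 1.48 Å at the reactant end of the path, and at the top of the path the calculation finds C8-N4 measuring 2.30 Å at the transition state. On this distance, the forecast of 1.85 Å for C8-N4 came out 0.45 Å too short.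

The motion across the saddle point is described by a single imaginary frequency of 398i cm-1, and of the stretching of the two breaking bonds in the imaginary mode, C8-N4 makes up 93%.

How far have the bonds come electronically? A word on definitions: charges are IAO charges and bond orders are Wiberg bond orders in the IAO basis. By that count C9-N7 has covered 11% of the way to its product bond order at the transition state, while C8-N4 has covered 67% of the way to its product bond order. Across the pair, the two breaking bonds have made 39% of their change in bond order on average. As for the position of the saddle point along the path, the blind forecast that the transition state would be central does not hold: this is an early transition state.

That leaves the height. The convention is this: what follows is electronic energy at B3LYP-D3(BJ)/def2-SVP in the gas phase wherever nothing else is named, with each barrier counted from the minimum at the reactant end of the path. Between its two ends the step has a reaction energy in electronic energy between the minima at the two ends of the path at B3LYP-D3(BJ)/def2-SVP in the gas phase that comes to -4.4 kcal/mol. The climb comes out as a barrier of 46.5 kcal/mol in electronic energy above the minimum at the reactant end of the path at B3LYP-D3(BJ)/def2-SVP in the gas phase. The blind forecast of 38.0 kcal/mol for the barrier in electronic energy above the minimum at the reactant end of the path at B3LYP-D3(BJ)/def2-SVP in the gas phase came out 8.5 kcal/mol too low.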